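Notes to self, the two reactions as drawn:

`C[Si](C)(C)C[C:7](=O)[O:5]/[CH:2]=[CH:8]\[CH:4]=[N:6]\C>>C[Si](C)(C)C[C:7](=O)[N:6](C)/[CH:4]=[CH:8]\[CH:2]=[O:5]`

`COc1cccc([C:7](=O)[O:5]/[CH:2]=[CH:8]\[CH:4]=[N:6]\C)c1>>COc1cccc([C:7](=O)[N:6](C)/[CH:4]=[CH:8]\[CH:2]=[O:5])c1`

The two reactions drawn here belong to one class: read from left to right, each is a 1,5-shift of an acyl group from oxygen to nitrogen.

The single change between the two is the group on C7. The (trimethylsilyl)methyl member has a methylene there, and that methylene carries a silicon with three methyl groups. The 3-methoxyphenyl member has a benzene ring joined directly to C7, with a methoxy group meta to that point of attachment. The rest of the two reactants is identical.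

Each reactant is an enol ester and an imine in one open chain. C7 is the ester carbonyl carbon. Its single-bonded oxygen, O5, sits on C2; C2 is double-bonded to C8; C8 is joined to C4; and C4 is double-bonded to N6, which carries a methyl group.

Same bond changes in both members: N6-C7 forms and O5-C7 breaks. Along the chain, C4-C8 rises to a double bond, C2-O5 rises to a double bond, N6-C4 drops to a single bond and C8-C2 drops to a single bond.

Placement of the varied group: directly on C7, the atom that gains the bond to N6 and loses the bond to O5. It sits on a reacting atom, and its own bond to C7 is drawn unchanged.

Each product is an amide. N6 now bears C7, its methyl group and C4; C4 is double-bonded to C8; and C2 ends the chain as an aldehyde carbon.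

At 1.0 kcal/mol or less a gap counts as too close to call; one set of geometries, from the gas phase, serves both media; electronic energy and the level B3LYP-D3(BJ)/def2-SVP apply to every barrier here; either member's barrier starts from the reactant at its lowest located minimum.

The barriers in the gas phase are 13.7 kcal/mol for the (trimethylsilyl)methyl member and 12.9 kcal/mol for the 3-methoxyphenyl member: 0.8 kcal/mol apart, and so too close to call.

In a conductor-like polarizable continuum model of acetonitrile, the (trimethylsilyl)methyl member has a barrier of 12.6 kcal/mol and the 3-methoxyphenyl member one of 9.6 kcal/mol: the 3-methoxyphenyl member has the lower barrier, by 3.0 kcal/mol.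

The change from the gas phase to the conductor-like model of acetonitrile moves the (trimethylsilyl)methyl member's barrier by -1.1 kcal/mol and the 3-methoxyphenyl member's by -3.3 kcal/mol: the gap (the 3-methoxyphenyl member's barrier less the (trimethylsilyl)methyl member's) goes from -0.8 kcal/mol to -3.0 kcal/mol and so moves by 2.2 kcal/mol.

Taking the counted pairs of the class together, 151 pairs of 137 reactions, the median size of a barrier's move is 1.1 kcal/mol, that of a gap's move 0.7 kcal/mol; 1.5 kcal/mol or less is the move of eight gaps in ten; of the 92 pairs with a called gap in the gas phase the order is the same in the conductor-like model of acetonitrile for 83, the other way round for none and too close to call for 9; the class's count takes in this pair too.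

Should a further pair of this class come up, carry the gap over from the gas phase to the conductor-like model of acetonitrile unchanged and allow 1.5 kcal/mol, which covers eight cases of ten; a barrier by itself moves by 1.1 kcal/mol in the median, more than a gap (0.7 kcal/mol) but less than twice as far; how true the continuum model is lies outside these numbers.

With 2.2 kcal/mol, the move of this pair's gap lies beyond the allowance of 1.5 kcal/mol; too close to call in the gas phase, the pair's order is called in the conductor-like model of acetonitrile: the 3-methoxyphenyl member has the lower barrier.

How often such an estimate holds was counted on some computed cases of the class; for further cases it may hold less often.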